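The ring of atoms in which the bonds change has five members at the saddle point of this step: `[CH2:6]=[N+:9]=[N-:8].CC(=O)N(C)[C:7](C)=[CH2:2]>>CC(=O)N(C)[C@@:7]1(C)[N:8]=[N:9][CH2:6][CH2:2]1`. C6, N9 and N8 come from one partner, C2 and C7 from the other.

What does each partner bring to that ring? `[CH2:6]=[N+:9]=[N-:8]` is a chain of three heavy atoms: C6 is a methylene end, N9 in the middle bears a formal plus charge, and N8 at the other end bears a formal minus charge. `CC(=O)N(C)[C:7](C)=[CH2:2]` brings a carbon-carbon double bond. C2 is its methylene end. C7 is its inner carbon, and it carries a methyl group and the amide nitrogen, which in turn bears a methyl group and an acetyl group.

Which atoms end up bonded to which? The product is `CC(=O)N(C)[C@@:7]1(C)[N:8]=[N:9][CH2:6][CH2:2]1`, and going round its ring one passes C7, N8, N9, C6 and C2 and returns to C7. The two methylene ends are joined, so C6-C2 forms. The terminal nitrogen is joined to the inner carbon, so N8-C7 forms. Two bonds form in the same step, and every atom of both partners stands in the product.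

What becomes of the multiple bonds? C2-C7 drops to a single bond, and C6-N9 drops to a single bond. The product as drawn has a double bond between N8 and N9 and carries no formal charge on either atom.

What stands apart from all this? The amide nitrogen, the acetyl group and both methyl groups hold no bond that changes. C7 ends as a ring carbon with four different neighbours: C2, N8, the methyl carbon and the amide nitrogen. The product is drawn as one mirror form at that centre.

Each number in a solvent rests on single points at the gas-phase geometries, in electronic energy at B3LYP-D3(BJ)/def2-SVP, and is set against the gas phase; the barrier is counted from the complex of the two partners; up to 0.5 kcal/mol counts as about the same. The calculation gives this step a barrier of 19.4 kcal/mol in the gas phase.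

In the conductor-like model acetonitrile raises the barrier by 0.4 kcal/mol and toluene raises it by 0.2 kcal/mol: both count as about the same as in the gas phase. In SMD acetonitrile lowers the barrier by 0.1 kcal/mol and toluene lowers it by 0.3 kcal/mol: both count as about the same as in the gas phase. Which of the two continuum models is used, the conductor-like one or SMD, moves the barrier by no more than 0.5 kcal/mol for either solvent.

By charge is meant the IAO charge. The labelled atoms are C6, N9 and N8 of the diazo chain and C2 and C7 of the carbon-carbon double bond, where C6-C2 and N8-C7 form, C6-N9 and C2-C7 drop to a single bond, and N9-N8 is drawn double on both sides. The labelled atoms bear 0.35 e less charge, whatever its sign, at the transition state than at the reactant end of the path. Take 100 steps computed alike whose labelled atoms bear over 0.10 e less charge, signs aside, at the transition state: acetonitrile in the conductor-like model lowers the barrier in 31 of them, leaves it about the same in 36 and raises it in 33; this step is among the 36 with about the same barrier; in SMD acetonitrile leaves this step's barrier about the same.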